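`C[CH:8]([CH3:7])[S@@+:6](C)[CH-:1]c1cccc(F)c1`

Notes to self on a sulfur ylide, read off the drawing before touching any energy. S6 carries a formal positive charge and three carbons: a methyl group, the ylide carbon C1, and C8, the central carbon of an isopropyl group. C1 carries the formal negative charge, one hydrogen and a phenyl ring with a fluorine meta to C1. C8 has its own hydrogen, a methyl group and C7, the other methyl of the isopropyl group. H7 is one of the three hydrogens on C7. C1, S6, C8 and C7 make a chain of four heavy atoms, with H7 sitting on its C7 end.

The step as drawn: `C[CH:8]([CH3:7])[S@@+:6](C)[CH-:1]c1cccc(F)c1>>C[CH:8]=[CH2:7].C[S:6][CH2:1]c1cccc(F)c1`

As drawn, from left to right, this step is an alpha',beta elimination of a free sulfonium ylide over five centres, the ylide carbon taking the beta hydrogen, giving an alkene and a sulfide.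

The alkene is `[CH2:7]=[CH:8]C` and the sulfide is `C[S:6][CH2:1]c1cccc(F)c1`. Now compare the two sides. H7-C1 forms, H7-C7 breaks and C8-S6 breaks. C7-C8 rises to a double bond. S6 stays bonded to C1 and to its methyl group, and both formal charges are gone on the right. The ring and the methyl group on C8 stand unchanged on both sides of the drawing.

Two conventions to fix for these notes. What follows is electronic energy at B3LYP-D3(BJ)/def2-SVP in the gas phase, with each barrier counted from the minimum at the reactant end of the path, wherever nothing else is named. The bond orders are of Wiberg's kind, in the IAO basis and the charges are IAO charges.

Along the path, the atoms to watch are H7, between C7 and C1, and the pair C8 and S6. 50% of the way along the stretch of the path in which the bonds change, the electronic energy at B3LYP-D3(BJ)/def2-SVP in the gas phase lies 11.6 kcal/mol above the minimum at the reactant end of the path; H7-C1 measures 1.79 Å (bond order 0.17), H7-C7 measures 1.17 Å (0.76), C8-S6 measures 2.43 Å (0.40).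

Where does the transition state lie? The transition state is reached at 57% of the stretch of the path in which the bonds change. The climb to it comes out as a barrier of 12.2 kcal/mol in electronic energy above the minimum at the reactant end of the path at B3LYP-D3(BJ)/def2-SVP in the gas phase. Beside that stands a barrier of 22.6 kcal/mol in electronic energy above the minimum at the reactant end of the path at ωB97M-V/def2-TZVP//B3LYP-D3(BJ)/def2-SVP in the gas phase.

How far have the three forming and breaking bonds come at the transition state? Early or late is judged here by the bond orders: on average the three forming and breaking bonds have come 38% of their way at the transition state (early under 40%, late over 60%), which makes it early; the place on the way, in per cent of the stretch, is a second measure.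

Do H7-C7 and H7-C1 change together or one after the other? Along the path H7-C7 and H7-C1 change together.

And where do C8-S6 and H7-C1 reach the midpoint of their change? C8-S6 reaches half of its change at 52% of the stretch of the path in which the bonds change, and H7-C1 reaches half of its change at 62% of that stretch. Along the path the bonds change in one stage.

Then look again at H7, between C1 and C7, and at the pair C8 and S6. 98% of the way along the stretch of the path in which the bonds change, the electronic energy at B3LYP-D3(BJ)/def2-SVP in the gas phase lies 16.2 kcal/mol below the minimum at the reactant end of the path; H7-C1 measures 1.11 Å (bond order 0.89), H7-C7 measures 2.09 Å (0.04), C8-S6 measures 2.82 Å (0.05).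

The point at 98% of that stretch is not the path's end: its energy stands 9.1 kcal/mol above the minimum at the product end of the path. The calculation gives a reaction energy that comes to -25.3 kcal/mol in electronic energy between the minima at the two ends of the path at B3LYP-D3(BJ)/def2-SVP in the gas phase.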